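Let us begin with what the forecaster could see, and what not. It could see the two reactants, `O=[CH:5][CH2:2]O` and `C/[CH:9]=[CH:1]\N`, and the single product, `C[C@H:9]([C@H:1](N)[CH:5]=O)[CH2:2]O`. It was told which bonds change, at which level and in which medium the answer was wanted, and what was asked. It saw no number from any calculation.

What do the drawings themselves say? In the reactant aldehyde, C2 is bonded to C5. In the product that bond is gone. C2-C9 forms, C5-C1 forms and C2-C5 breaks. C1 and C9 share a double bond in the reactant and a single bond in the product. The four reacting atoms make up a ring of four at the saddle point.

How did the forecast go from there? The forecaster reasoned that a four-centre transfer of a sigma bond onto a double bond has no good orbital match, so the barrier should be very high. The forecaster thought that the hydroxyl group and the carbonyl oxygen would help the breaking bond only mildly. It reasoned that the polarities of the two partners were mismatched, so charge separation could not be expected to help. The forecaster judged that one sigma bond and one pi bond would be traded for two sigma bonds. From that trade it expected an energy release too mild to push the transition state to either side, so it should be central. For the geometry the forecaster pictured a roughly square ring. The breaking bond should be stretched, and the forming bond at the hydroxymethyl carbon should be somewhat longer than the breaking one.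

Now you can turn to the calculation, geometry first. The saddle point shows lengths of 2.38 Å for C2-C9 and 1.67 Å for C5-C1 and 1.95 Å for C2-C5 at the transition state. The ring at the saddle point is thus more lopsided than the roughly square one the forecaster pictured. How far has each bond changed there? A word on the measure: the charges are IAO charges and the bond orders are of Wiberg's kind, in the IAO basis, at B3LYP-D3(BJ)/def2-SVP on the data set's geometries. On the new bond at the formyl carbon: C5-C1 has made 71% of its change in bond order at the transition state. On the other new bond: C2-C9 has made 25% of its change in bond order. On the breaking bond: C2-C5 has made 48% of its change in bond order. The former double bond shows a C1-C9 bond order of 1.15. On the average: the three forming and breaking bonds have made 48% of their change in bond order on average.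

How high is the barrier? A convention is needed here: what follows is electronic energy at B3LYP-D3/TZVP in the gas phase wherever nothing else is named, with each barrier counted from the separate reactants, each as the data set optimised it on its own. Bond orders and charges are ours, at B3LYP-D3(BJ)/def2-SVP on the geometries of the RGD1 data set; the energies are that set's own, at B3LYP-D3/TZVP; the set assigned the saddle point to this reaction with a trained classifier, and it reports no path followed from it at a DFT level. The calculation gives a 68.3 kcal/mol barrier in electronic energy at B3LYP-D3/TZVP in the gas phase (above the separate reactants, each as the data set optimised it on its own). For the two sides it gives a -19.2 kcal/mol reaction energy in electronic energy at B3LYP-D3/TZVP in the gas phase (between the molecules of the two sides, each as the data set optimised it on its own). For the way back it gives a reverse barrier in electronic energy at B3LYP-D3/TZVP in the gas phase (above the product as the data set optimised it on its own) that comes to 87.5 kcal/mol.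

That leaves the verdicts, item by item. On the barrier: the blind forecast of 65.0 kcal/mol for the barrier in electronic energy at B3LYP-D3/TZVP in the gas phase (above the separate reactants, each as the data set optimised it on its own) was 3.3 kcal/mol too low. On the position of the transition state: the blind forecast that the transition state would be central holds: the transition state is central. On the new bond at the hydroxymethyl carbon: the blind forecast of 2.25 Å for C2-C9 at the transition state was 0.13 Å too short, which counts as a hit. On the breaking bond: the forecast of 2.15 Å for C2-C5 was 0.20 Å too long.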